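`C[C@:6]1([CH:5]=O)[CH:8]=[CH:3][CH:9]=[C:7]1OC(F)(F)F`

One bond has to be made and one has to be broken: C5-C7 forms and C5-C6 breaks in the reaction `C[C@:6]1([CH:5]=O)[CH:8]=[CH:3][CH:9]=[C:7]1OC(F)(F)F>>C[C:6]1=[CH:8][CH:3]=[CH:9][C@@:7]1(OC(F)(F)F)[CH:5]=O`. Read from the left, the reactant is a five-membered carbon ring that runs C6, C8, C3, C9, C7 and back to C6. C6 is the saturated ring atom. It carries a methyl group and a formyl group, and the carbon of that formyl group is C5. C7, a ring neighbour of C6, carries the trifluoromethoxy group, and C3-C8 and C7-C9 are drawn double.

On the right, C7 is the saturated ring atom and carries the formyl group as well as the trifluoromethoxy group, and C6 keeps the methyl group. In the drawing, the double bonds of the ring change place: C6-C8 and C9-C3 each rise to a double bond; C7-C9 and C3-C8 each drop to a single bond. As drawn, from left to right, this step is a [1,5]-sigmatropic shift of an acyl group around a cyclopentadiene ring.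

The drawing settles which atoms are joined at the two ends of the step. The energies and the distances between those ends are left to the calculation. In what follows, the level is B3LYP-D3(BJ)/def2-SVP in the gas phase and the energies are given in electronic energy, unless something else is named; a barrier is counted from the minimum at the reactant end of the path. For the bonds, the charges are IAO charges and the bond orders are of Wiberg's kind, in the IAO basis.

Start with the distances from C5 to C6 and to C7: 1% into the stretch of the path in which the bonds change, the electronic energy at B3LYP-D3(BJ)/def2-SVP in the gas phase stands at 2.9 kcal/mol above the minimum at the reactant end of the path; C5-C7 is 2.26 Å long (bond order 0.08), C5-C6 is 1.58 Å long (0.85).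

Where does the transition state lie? The transition state lies at 55% of the stretch of the path in which the bonds change. What do the distances from C5 to its two ring partners look like at that point? 55% into the stretch of the path in which the bonds change, the electronic energy at B3LYP-D3(BJ)/def2-SVP in the gas phase stands at 15.9 kcal/mol above the minimum at the reactant end of the path; C5-C7 is 1.91 Å long (bond order 0.41), C5-C6 is 1.93 Å long (0.40). How high is this saddle point? The climb comes out as a barrier of 15.9 kcal/mol in electronic energy above the minimum at the reactant end of the path at B3LYP-D3(BJ)/def2-SVP in the gas phase. Beside it stands a barrier of 16.7 kcal/mol in electronic energy above the minimum at the reactant end of the path at ωB97M-V/def2-TZVP//B3LYP-D3(BJ)/def2-SVP in the gas phase. How far have the bond changes come at the transition state? Judged by how far the bond changes have come at the transition state, 52% on average (under 40% early, over 60% late), the transition state is central; the per cent of the stretch says where it lies on the way, which is another measure. The path runs in one stage.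

Then the atom to look at is again C5: 98% into the stretch of the path in which the bonds change, the electronic energy at B3LYP-D3(BJ)/def2-SVP in the gas phase stands at 5.7 kcal/mol above the minimum at the reactant end of the path; C5-C7 is 1.59 Å long (bond order 0.83), C5-C6 is 2.24 Å long (0.09). At 98% of that stretch the path is not yet at its end: the energy there lies 2.6 kcal/mol above the minimum at the product end of the path. The step comes with a reaction energy of 3.1 kcal/mol in electronic energy between the minima at the two ends of the path at B3LYP-D3(BJ)/def2-SVP in the gas phase.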